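`Clc1ccc([C+]([CH:3]=[CH2:2])[CH:6]=[CH2:5])cc1>>Clc1ccc(C2=[CH:6][CH2:5][CH2:2][CH+:3]2)cc1`

`CC(C)(C)[C+]([CH:3]=[CH2:2])[CH:6]=[CH2:5]>>CC(C)(C)C1=[CH:6][CH2:5][CH2:2][CH+:3]1`

As drawn, from left to right, either reaction is a 4 pi electrocyclic ring closure of a pentadienyl cation.

What stays the same in both reactions is the working part of the molecule: a chain of five carbons, running C2, C3, a central carbon with no label, C6, C5. As drawn, the central carbon carries the positive charge and has a vinyl arm on each side, with C2-C3 and C6-C5 as the double bonds. The chain ends, C2 and C5, are both methylene carbons. In each reaction these two ends join: C2-C5 forms, and that is the one new bond. No bond breaks. C2-C3 drops to a single bond, and C6-C5 drops to a single bond.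

The one group that changes is the third substituent on the central carbon. The 4-chlorophenyl member has a benzene ring there with chlorine para to the point of attachment, and the tert-butyl member has a tert-butyl group. This group touches neither C2 nor C5: C3 or C6 stands between its carbon and each end of the new bond. In the products the group is still on that carbon, which is now double-bonded to C6, and the positive charge is drawn on C3. Each product is a cation with a five-membered carbon ring.

Electronic energy and the level B3LYP-D3(BJ)/def2-SVP apply to every barrier here; no structure is optimised anew in the solvent model: the geometries are the gas-phase ones; for either member a barrier is the height above the reactant at its lowest located minimum; no lower barrier is named where the two lie within 1.0 kcal/mol. In the gas phase the calculation gives 15.1 kcal/mol for the 4-chlorophenyl member and 7.8 kcal/mol for the tert-butyl member; the tert-butyl member's is the lower by 7.3 kcal/mol. For the 4-chlorophenyl member the barrier in a conductor-like polarizable continuum model of toluene is 12.3 kcal/mol, for the tert-butyl member it is 6.6 kcal/mol, a gap of 5.7 kcal/mol with the tert-butyl member as the lower. From the gas phase to the conductor-like model of toluene the 4-chlorophenyl member's barrier moves by -2.8 kcal/mol and the tert-butyl member's by -1.2 kcal/mol; the gap, the tert-butyl member's barrier less the 4-chlorophenyl member's, goes from -7.3 kcal/mol to -5.7 kcal/mol: a move of 1.6 kcal/mol. Over 44 counted pairs, made of 31 reactions of this class, the median size of a barrier's move is 1.4 kcal/mol, that of a gap's move 0.7 kcal/mol; 1.1 kcal/mol or less is the move of eight gaps in ten; where the gap is called in the gas phase, in 39 pairs, the order holds in the conductor-like model of toluene in 37, turns in none and is too close to call in 2; this pair is among those counted. For a further pair of this class, the gap in the gas phase carries over to the conductor-like model of toluene as it is, within 1.1 kcal/mol in eight cases of ten; against a gap's 0.7 kcal/mol, a barrier's own median move is 1.4 kcal/mol: twice as much or more; these numbers leave aside how near the continuum model comes to the truth. Worked on this pair: a move of 1.6 kcal/mol, beyond the allowance of 1.1 kcal/mol; the order of the two holds, with the tert-butyl member the lower in the gas phase as in the conductor-like model of toluene.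

How often such an estimate holds was counted on some computed cases of the class; for further cases it may hold less often.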